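Let me start with what is drawn. The three-atom partner is nitrous oxide, `[N-:7]=[N+:1]=[O:3]`. N7 sits at one end, N1 in the middle and O3 at the other end. N7 carries the formal negative charge and N1 the formal positive charge. O3 carries no formal charge. The other partner is the alkyne `C[C:8]#[C:2]c1ccccc1F`. C8 bears the methyl group. C2 bears the aryl ring, and that ring has a fluorine ortho to the alkyne.

Each end of nitrous oxide must find an alkyne carbon. I see two ways to pair them. Path 1 is `[N-:7]=[N+:1]=[O:3].C[C:8]#[C:2]c1ccccc1F>>C[c:8]1[o:3][n:1][n:7][c:2]1-c1ccccc1F`. Here O3-C8 forms and N7-C2 forms. Oxygen goes to the methyl-bearing carbon and nitrogen goes to the aryl-bearing carbon. Path 2 is `[N-:7]=[N+:1]=[O:3].C[C:8]#[C:2]c1ccccc1F>>C[c:8]1[n:7][n:1][o:3][c:2]1-c1ccccc1F`. Here O3-C2 forms and N7-C8 forms. The pairing is swapped. Each product is a five-membered ring with the methyl group and the aryl ring on neighbouring carbons. So the fork is only a question of orientation.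

What would one expect from the structures alone? The forecaster reasoned that the filled alkyne orbital should meet the empty orbital of nitrous oxide. It reasoned that the aryl ring would draw density from C2 and leave the larger coefficient on C8. It thought that the empty orbital would be largest on the terminal nitrogen. The best overlap would then pair N7 with C8 and O3 with C2. The forecaster argued that negative character would gather on C2 as the nitrogen-carbon bond formed and that the fluorinated ring would stabilize it there better than a methyl group could on C8. The forecaster expected that path 2 would have the lower barrier.

What follows is electronic energy at ωB97M-V/def2-TZVP on geometries from B3LYP-D3(BJ)/def2-SVP in the gas phase, with each barrier counted from the separated molecules, wherever nothing else is named. On the two barriers: the blind forecast that path 2 would have the lower barrier does not hold: the barrier in electronic energy above the separated molecules at ωB97M-V/def2-TZVP//B3LYP-D3(BJ)/def2-SVP in the gas phase on path 2, 30.3 kcal/mol, and that on path 1, 30.2 kcal/mol, are about the same.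

Now I walk to the saddle points. By bond order is meant the Wiberg bond order in the IAO basis, by charge the IAO charge, at B3LYP-D3(BJ)/def2-SVP. The reacting atoms form a ring of five atoms on each path. I take the pairing of oxygen with the methyl-bearing carbon. The calculation has lengths of 2.10 Å for O3-C8 and 2.07 Å for N7-C2 at the transition state of path 1. Now I take the swapped pairing. The optimised structure has lengths of 2.24 Å for O3-C2 and 1.98 Å for N7-C8 at the transition state of path 2. Where do these saddle points stand along their paths? The transition state is early in both paths.

I commit to the comparison of the barriers next. The barrier in electronic energy above the separated molecules at ωB97M-V/def2-TZVP//B3LYP-D3(BJ)/def2-SVP in the gas phase of path 1 and that of path 2 lie 0.1 kcal/mol apart, which counts as about the same. Path 1 and path 2 lie too close to name a winner.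

What about the far end of each path? Both products hold the same ring atoms in a different order. For the products, the reaction energy in electronic energy between the separate, relaxed molecules of the two sides at ωB97M-V/def2-TZVP//B3LYP-D3(BJ)/def2-SVP in the gas phase on path 2, -44.3 kcal/mol, and that on path 1, -44.2 kcal/mol, are about the same.

I go back to the saddle points and look at the two ends of nitrous oxide. The oxygen end comes up now. The charge on O3 at the transition state of path 2, -0.29 e, and that at the transition state of path 1, -0.29 e, are about the same. Then I check the nitrogen end. The charge on N7 at the transition state of path 1, -0.14 e, is more positive than that at the transition state of path 2, -0.17 e.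

One comparison of barriers remains. The barrier in electronic energy above the separated molecules at B3LYP-D3(BJ)/def2-SVP in the gas phase on path 2, 24.8 kcal/mol, and that on path 1, 25.7 kcal/mol, are about the same.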